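`c1([N:1]([CH:4]2[CH2:5][CH2:2][CH2:3][CH2:7][CH2:6]2)CC2NCCN=2)ccc(C)cc1`

I start with the rings. A benzene ring, a cyclohexane ring and a dihydroimidazole ring all hang from a single nitrogen, N1. The benzene ring bonds to N1 directly and carries a methyl group opposite that bond. The cyclohexane ring bonds to N1 through C4. The dihydroimidazole ring reaches N1 through a methylene link. Here is the drawing: `c1([N:1]([CH:4]2[CH2:5][CH2:2][CH2:3][CH2:7][CH2:6]2)CC2NCCN=2)ccc(C)cc1` Now I look for the part that moves. It is the ring C4-C5-C2-C3-C7-C6. The step is a cyclohexane ring passing out of its chair. My eye goes to C4. N1 on C4 is equatorial in the starting chair. The ring begins as a chair and finishes as a twist-boat. I note my method next. The neural network potential OrbMol v2 produced both geometries and energies.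

The forecaster saw only one substituent on the ring, at C4, and reasoned that the motion would resemble that of plain cyclohexane, with torsional and angle strain setting the barrier as bonds eclipsed around C5-C2-C3 and C3-C7-C6. N1 struck the forecaster as a bulky tertiary nitrogen, held nearly planar by conjugation with the aryl ring, whose two arms crowded the hydrogens on C5 and C6 even in the starting chair. Twisting the ring, the forecaster thought, could splay C5 and C6 away from those arms and let the substituent settle into an isoclinal or pseudo-equatorial position clear of flagpole contacts. The twist-boat therefore seemed a little less penalised than in the bare ring. The aryl and amidine groups were expected to rotate along with the ring, leaving the nitrogen's conjugation largely intact. A weak contact between the amidine's hydrogen-bearing nitrogen and the other nitrogen or the aryl face was taken to persist and cancel, and dispersion between the arms and the ring seemed unlikely to shift much. On those grounds the forecaster wrote down a figure for the barrier and a figure for the twist-boat above the chair.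

I set the forecast aside and read the calculation. The potential aims to copy ωB97M-V/def2-TZVPD. Energies come next. Counting starts at the starting form, with gas-phase electronic energy, where nothing else is named. The step carries a barrier of 11.5 kcal/mol in electronic energy. The path was traced from one starting conformer. The guess of 10.4 kcal/mol for the barrier in electronic energy turned out 1.1 kcal/mol too low. I also find a barrier of 11.1 kcal/mol in free energy at 298 K, Grimme's treatment of low modes. The end lies 7.0 kcal/mol above the start in electronic energy. The guess for the end minus the start in electronic energy, 5.5 kcal/mol, proved 1.5 kcal/mol too low. The free energy of the step at 298 K comes to 6.8 kcal/mol. The ring then faces a return barrier of 4.5 kcal/mol in electronic energy. I check the ring's shape last. The ring's puckering amplitude reads 0.61 Å at the saddle, against 0.59 Å in the chair and 0.80 Å in the twist-boat. This is the first leg of a ring inversion; the way on to the other chair was not computed.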